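`c1ccc(-[c:11]2[n:3][n:5][cH:8][n:2][n:1]2)nc1.CO[C:7]#[CH:6]>>CO[C:7]1=[CH:6][C@H:8]2[N:5]=[N:3][C@:11]1(c1ccccn1)[N:1]=[N:2]2`

`Br[c:11]1[n:3][n:5][cH:8][n:2][n:1]1.CO[C:7]#[CH:6]>>CO[C:7]1=[CH:6][C@@H:8]2[N:5]=[N:3][C@@:11]1(Br)[N:1]=[N:2]2`

Each of the two reactions drawn here, read from left to right, is a Diels-Alder reaction of an azine with an alkyne.

The alkyne is the same in both reactions: a carbon-carbon triple bond, C7-C6, with a methoxy group on C7 and a hydrogen on C6. The partner in each reaction is an azine, a six-membered ring of four nitrogen atoms and two carbon atoms. The ring runs C11, N3, N5, C8, N2, N1 and back to C11, and C8 carries a hydrogen in both members. In the same step, two bonds form in the 2-pyridyl member and in the bromo member alike: C11-C7 and C8-C6. No bond is drawn as breaking. C7-C6 drops to a double bond. Each of C11-N1, C11-N3, N2-C8 and N5-C8 drops to a single bond, and each of N1-N2 and N3-N5 rises to a double bond. The one group that is changed stands on C11: a 2-pyridyl group, bound through the ring carbon next to its nitrogen, in the 2-pyridyl member, and a bromine atom in the bromo member. This group sits directly on a reacting atom, as C11 gains the new bond to C7. Each product is a bicyclic molecule with C11 and C8 as bridgeheads, joined by three bridges: N1-N2, N3-N5 and C7-C6, each a double bond. C11 there carries single bonds to C7, N1, N3 and the changed group. The methoxy group remains on C7, and all four nitrogen atoms remain in the product.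

Both media use one set of geometries, optimised in the gas phase; all barriers here are electronic energies from one level, B3LYP-D3(BJ)/def2-SVP; the zero of both barriers is the separated molecules; which barrier is the lower is said only for gaps over 1.0 kcal/mol. In the gas phase, the 2-pyridyl member has a barrier of 7.6 kcal/mol and the bromo member one of 9.7 kcal/mol; between the two lies a gap of 2.1 kcal/mol, the 2-pyridyl member being the lower. For the 2-pyridyl member the barrier in a conductor-like polarizable continuum model of toluene is 8.2 kcal/mol, for the bromo member it is 9.5 kcal/mol; the 2-pyridyl member's is the lower by 1.3 kcal/mol. Between the gas phase and the conductor-like model of toluene the two barriers move by +0.6 kcal/mol (the 2-pyridyl member) and -0.2 kcal/mol (the bromo member); the bromo member's barrier less the 2-pyridyl member's makes a gap of +2.1 kcal/mol before the change and of +1.3 kcal/mol after, a move of 0.8 kcal/mol. Across 150 counted pairs of 119 reactions in this class, a single barrier moves by a median of 0.2 kcal/mol, the gap of a pair by a median of 0.2 kcal/mol, signs left aside; eight of ten gaps stay within 0.5 kcal/mol; of the 74 pairs whose gap is called in the gas phase, the order in the conductor-like model of toluene is the same in 60, the reverse in none and too close to call in 14; the class's count takes in this pair too. If a further pair of this class is in question, the gap in the gas phase stands for the gap in the conductor-like model of toluene, give or take 0.5 kcal/mol in eight cases of ten; a single barrier moves no further here than a gap: 0.2 kcal/mol in the median against 0.2 kcal/mol; these numbers leave aside how near the continuum model comes to the truth. Here the gap moves by 0.8 kcal/mol, which is beyond the allowance of 0.5 kcal/mol; the pair's order holds: the 2-pyridyl member has the lower barrier in the gas phase and in the conductor-like model of toluene.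

How often such an estimate holds was counted on some computed cases of the class; for further cases it may hold less often.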